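`[Pd+:2](<-[P:4](C1CCCCC1)(C1CCCCC1)C1CCCCC1)(<-[OH:3][B-:5](O)([c:6]1cccs1)O)[c:1]1nc(nc2n(-c3cc(C(=O)C)ccc3)c(nc21)C)C`

I start at the metal. On Pd2 sits a purine ring system, held through C1. Beside it sits O3, a hydroxy oxygen that also belongs to a boronate. The purine carries a methyl group on each of its rings and, on an imidazole nitrogen, a phenyl ring with an acetyl group. The step reads: `[Pd+:2](<-[P:4](C1CCCCC1)(C1CCCCC1)C1CCCCC1)(<-[OH:3][B-:5](O)([c:6]1cccs1)O)[c:1]1nc(nc2n(-c3cc(C(=O)C)ccc3)c(nc21)C)C>>[Pd:2]([c:6]1sccc1)(<-[OH:3][B:5](O)O)([c:1]1nc(C)nc2c1nc(C)n2-c1cc(ccc1)C(=O)C)<-[P:4](C1CCCCC1)(C1CCCCC1)C1CCCCC1`. The phosphine is tricyclohexylphosphine, bound through P4.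

I look at the charges next. The drawing puts a positive charge on Pd2 and a negative charge on B5. B5 holds O3, two other hydroxy groups and a thiophene ring, and C6 is the thiophene carbon beside sulfur. C6 leaves B5 for Pd2. On the product side, Pd2 holds C1, C6, O3 and P4, and both charges are gone. What remains at B5 is boric acid, still tied to Pd2 through O3. The sulfur stays off the metal on both sides. The acetyl group, the methyl groups and the cyclohexyl rings keep their bonds throughout.

The change drawn is a transmetalation from boron to palladium.

Now I have questions. How far has C6 travelled before the step begins? Which atoms face each other at the top? What happens to the geometry at B5? Does the phosphine feel the change? How tall is the climb, and does the path end downhill?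

I need one source for all of this. The neural network potential OrbMol v2 produced coordinates and energies.

I follow the moving carbon first. At the start C6 is bound to B5 and already reaches the fourth site on Pd2. At the outset Pd2-C6 is 2.31 Å, at the top 2.14 Å, at the finish 2.04 Å. At the outset C6-B5 is 1.65 Å, at the top 2.00 Å.

Now I turn to boron. The sum of the three oxygen-boron-oxygen angles at B5 is 331° at the outset, 342° at the top and 360° at the finish. B5-O3 runs from 1.54 Å at the outset to 1.48 Å at the top and to 1.40 Å at the finish.

Then I check the atoms that stay on the metal. Pd2-O3 is 2.15 Å at the outset and 2.17 Å at the top. Pd2-P4 passes from 2.27 Å through 2.31 Å at the top to 2.37 Å. At the top C6 stands opposite P4, and O3 opposite C1.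

I note where these geometries come from. The potential stands in for ωB97M-V/def2-TZVPD.

Next I read the energies, and I fix the reference before I do. The scale is gas-phase electronic energy, from the first minimum.

The path makes a climb of 8.8 kcal/mol to the saddle point.

The path began from a single starting conformer.

The second minimum sits 4.5 kcal/mol below the first. I also read off a barrier of 13.3 kcal/mol for the way back.

Just this one step of the cycle was computed.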